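The forecaster saw the drawn molecules, the bonds that change, the level, the medium and what was asked. It saw no number of the calculation: no energy and no distance. I start where it started, with the drawing. The step is `COC(=O)O[C:3]1=[CH:7][C@H:4](c2ccccc2)[N:8]=[N:6][CH2:2]1>>COC(=O)O[C:3](/[CH:7]=[CH:4]\c1ccccc1)=[CH2:2].[N:8]#[N:6]`. The step drawn here, read from left to right, is a retro-Diels-Alder loss of dinitrogen from a 3,6-dihydropyridazine to a diene.

I read the left side first. The ring has six atoms. Going round, they are C3, C7, C4, N8, N6 and C2. C3 carries the methyl carbonate group through an oxygen. C4 carries the phenyl group. C2 is a bare methylene. C3 and C7 share the ring's carbon-carbon double bond. N6 and N8 share a double bond as well.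

Now the right side. C4-N8 breaks. C2-N6 breaks. Two bonds are lost from the ring, and the nitrogen pair leaves as dinitrogen. The carbon chain stays behind as a diene. C7-C3 drops to a single bond. C4-C7 rises to a double bond. C3-C2 rises to a double bond. N6-N8 ends as the triple bond of dinitrogen. The phenyl group stays on C4, and the carbonate stays on C3.

That much is plain reading. Now the forecaster's thinking. The forecaster reasoned that the two breaking bonds were not equivalent. It reasoned that the phenyl group would stabilize C4 as the bond to N8 lengthened. It expected C2, a bare methylene, to hold on to its nitrogen for longer. It expected C4-N8 to be clearly longer than C2-N6 at the saddle point.

Then the question of where the saddle point lies along the path. The forecaster argued that the release of dinitrogen would give an enormous driving force. It reasoned that such a drive should leave the breaking bonds stretched only moderately. It expected an early transition state, close to the reactant in its look.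

Last, the height. The forecaster thought that the phenyl group and the carbonate oxygen should both lower the barrier. From all this the forecaster guessed one value for the barrier and one value for each breaking bond.

Now the calculation. I begin at the relaxed ring. The reactant minimum comes with a C4-N8 distance of 1.52 Å at the reactant end of the path and a C2-N6 distance of 1.49 Å. Those are my two reference distances.

I move to the saddle point. The optimised structure there has a C4-N8 distance of 1.97 Å at the transition state. The forecast of 2.35 Å for C4-N8 is 0.38 Å longer than the calculated value.

The other breaking bond comes next. The same structure has a C2-N6 distance of 1.73 Å. The forecast of 2.05 Å for C2-N6 is 0.32 Å longer than the calculated value.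

Distances alone are one measure, and I want a second. The charges are IAO charges and the bond orders are of Wiberg's kind, in the IAO basis, at B3LYP-D3(BJ)/def2-SVP. The bond order of C4-N8 at the transition state, 0.49, is smaller than that of C2-N6, 0.66.

Then I look at the rest of the ring. The saddle point carries a bond order of 1.27 for C4-C7 at the transition state, a bond order of 1.19 for C3-C2 and a bond order of 2.35 for N6-N8. The old ring double bond stands at a bond order of 1.56 for C7-C3.

How far have the breaking bonds come? C4-N8 stands at 46% of its change in bond order. C2-N6 stands at 31% of its change in bond order. The two breaking bonds have made 39% of their change in bond order on average. The blind forecast that the transition state would be early holds: the saddle point is early.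

What about the course of the path? Along the path the bonds change in one stage.

That leaves the energies. Unless something else is named, an energy here is an electronic energy with zero-point energy at ωB97X-D/def2-SVP on geometries from B3LYP-D3(BJ)/def2-SVP in the gas phase, and a barrier is counted from the minimum at the reactant end of the path. For the whole step, the calculation arrives at a reaction energy in electronic energy with zero-point energy between the minima at the two ends of the path at ωB97X-D/def2-SVP//B3LYP-D3(BJ)/def2-SVP in the gas phase that comes to -35.2 kcal/mol.

Now the climb to the saddle point, across the functionals. On the geometries optimised at B3LYP-D3(BJ)/def2-SVP, the saddle point's and those of the minima on both sides, the barrier in electronic energy with zero-point energy above the minimum at the reactant end of the path in the gas phase comes to 7.9 kcal/mol at B3LYP-D3(BJ)/def2-SVP, 5.9 kcal/mol at B3LYP-D3(BJ)/def2-TZVP, 10.4 kcal/mol at M06-2X/6-311+G(d,p), 10.6 kcal/mol at M06-2X/def2-TZVP and 14.3 kcal/mol at ωB97X-D/def2-SVP. The blind forecast of 27.0 kcal/mol for the barrier in electronic energy with zero-point energy above the minimum at the reactant end of the path at ωB97X-D/def2-SVP//B3LYP-D3(BJ)/def2-SVP in the gas phase lies 12.7 kcal/mol over the calculated value. On the same geometries the more reliable ωB97M-V/def2-TZVP puts this step's reaction energy about 7 kcal/mol lower than ωB97X-D/def2-SVP does, which would make it about -42 kcal/mol with zero-point energy.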